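`Cl[C:3]([CH:6]=[CH2:7])=[CH2:4].C=CC(=O)[CH:5]=[CH2:8]`

Let us start with the ring of six reacting atoms at the saddle point and walk round it: C3, C4, C5, C8, C7, C6, and back to C3. Four of these atoms come from the chlorinated diene `Cl[C:3]([CH:6]=[CH2:7])=[CH2:4]`, where the chlorine stands on C3. The other two, C5 and C8, are one vinyl arm of the dienone `C=CC(=O)[CH:5]=[CH2:8]`; C5 is the carbon bonded to the carbonyl group, C8 is the methylene end.

Now we draw what has to happen. C7-C8 forms and C4-C5 forms, and with these two new bonds the cyclohexene `C=CC(=O)[C@@H:5]1[CH2:4][C:3](Cl)=[CH:6][CH2:7][CH2:8]1` is closed. Within the diene, C7-C6 drops to a single bond and C3-C4 drops to a single bond, while C6-C3 rises to a double bond. In the other molecule, C8-C5 drops to a single bond. The chlorine ends up on the ring's double bond, and the second vinyl group of the ketone is left as it was. The calculation locates the saddle point as endo, with the diene s-cis.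

Before we write an energy on the board, we fix our convention: the level is B3LYP-D3(BJ)/def2-SVP in the gas phase and the energies are given in electronic energy, unless something else is named; a barrier is counted from the separated molecules. The saddle point and the minima on both sides were optimised there, and every other level is a single point on those structures.

That leaves us with questions. How high is the barrier for this step? And how much does the answer depend on the level that we name beside it?

We take the shifts before the barriers, keeping the functional and changing the basis set to begin with. Here in electronic energy in the gas phase, the change from B3LYP-D3(BJ)/def2-SVP to B3LYP-D3(BJ)/def2-TZVP//B3LYP-D3(BJ)/def2-SVP raises the barrier, counted from the separated molecules, by 3.8 kcal/mol. Then we go to the other functional with that same basis set, and in electronic energy in the gas phase, the change from B3LYP-D3(BJ)/def2-SVP to PBE0-D3(BJ)/def2-TZVP//B3LYP-D3(BJ)/def2-SVP moves the barrier, counted from the separated molecules, by 0.8 kcal/mol, which counts as about the same.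

Now we write the barriers themselves in one row, in the same order of levels: the barrier in electronic energy above the separated molecules in the gas phase, always with the saddle point and the minima on both sides as optimised at B3LYP-D3(BJ)/def2-SVP, comes to 8.1 kcal/mol at B3LYP-D3(BJ)/def2-SVP, 11.9 kcal/mol at B3LYP-D3(BJ)/def2-TZVP and 8.9 kcal/mol at PBE0-D3(BJ)/def2-TZVP.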